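`COC(=O)[c:7]1c(=O)o[cH:8][cH:2][cH:4]1.CO[CH:6]=[CH2:3]`

Two new bonds have to be made, C7-C3 and C8-C6, and they are read off this drawing: `COC(=O)[c:7]1c(=O)o[cH:8][cH:2][cH:4]1.CO[CH:6]=[CH2:3]>>COC(=O)[C@@:7]12C(=O)O[C@@H:8]([CH:2]=[CH:4]1)[C@H:6](OC)[CH2:3]2`. As drawn, from left to right, this step is a Diels-Alder reaction of a 2-pyrone with an alkene.

On the left stand two molecules. One, `COC(=O)[c:7]1[cH:4][cH:2][cH:8]oc1=O`, is the pyrone: a six-membered ring of five carbons and one oxygen, which reads C7, C4, C2, C8, ring oxygen, lactone carbonyl carbon, and back to C7. The other, `[CH2:3]=[CH:6]OC`, is methyl vinyl ether, with C6 and C3 as the two ends of its double bond. On the right stands one molecule, `COC(=O)[C@:7]12[CH:4]=[CH:2][C@H:8](OC1=O)[C@H:6](OC)[CH2:3]2`, a bicyclic lactone. C7 and C8 are its two bridgeheads, joined by three bridges of two atoms each: C4 and C2, the lactone carbonyl carbon and oxygen, and C3 and C6.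

Nothing is drawn as broken outright. Written with localised double bonds, the pyrone has C7-C4 and C2-C8 as double bonds, and each drops to a single bond. C3-C6 drops to a single bond as well. C4-C2 rises to a double bond, the one carbon-carbon double bond in the product.

At the reacting atoms, C7 carries a methyl ester group beside the lactone carbonyl, and C8 carries one hydrogen and the ring oxygen. C6 carries a methoxy group and one hydrogen, and C3 is a methylene end with two hydrogens. The product is drawn as a single stereoisomer, with stereocentres at C7, C8 and C6.

Both levels are run on one set of geometries, from B3LYP-D3(BJ)/def2-SVP; the comparison is of electronic energies in the gas phase; each reaction energy is taken between the separate, relaxed molecules of the two sides. For this step the calculation gives a reaction energy of -12.2 kcal/mol at B3LYP/def2-SVP and of -21.0 kcal/mol at B3LYP-D3(BJ)/def2-SVP, a shift of -8.8 kcal/mol. Over 317 counted steps of this class, the median shift is -10.4 kcal/mol and eight of ten fall between -12.2 kcal/mol and -8.8 kcal/mol; this step, one of those counted, lies at the upper end of that span. On a further step of the class, the reaction energy at B3LYP-D3(BJ)/def2-SVP is estimated as the one at B3LYP/def2-SVP less 10.4 kcal/mol, allowing 1.8 kcal/mol, as far as that span reaches from the median; what the margin covers is the shift's spread among the counted steps, not the error of either level. Applied to this step, the rule turns -12.2 kcal/mol into -22.6 kcal/mol (less 10.4 kcal/mol); at B3LYP-D3(BJ)/def2-SVP the calculation gives -21.0 kcal/mol; the difference, 1.6 kcal/mol, is inside the margin.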